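The 4-pyridyl member: `CO[C:9]1=[N:3][C@@H:4](c2ccncc2)[CH2:8]1>>CO[C:9](/[N:3]=[CH:4]\c1ccncc1)=[CH2:8]`. The trimethylsilyl member: `CO[C:9]1=[N:3][C@@H:4]([Si](C)(C)C)[CH2:8]1>>CO[C:9](/[N:3]=[CH:4]\[Si](C)(C)C)=[CH2:8]`. As drawn, from left to right, either reaction is a four-electron ring opening of a 1-azetine.

Both members share one frame. Each reactant is a four-membered ring of three carbons and one nitrogen, with one double bond in the ring, between carbon and nitrogen. In both members a methoxy group stands on C9, the ring carbon of that double bond; C8 is a methylene, and C4 carries one hydrogen and is a stereocentre. The bond changes are shared as well. C8-C4 breaks, and the ring opens there. C8-C9 rises to a double bond, N3-C4 rises to a double bond, and C9-N3 drops to a single bond. The one group that is changed stands on C4, an atom at one end of the breaking bond. In the 4-pyridyl member that group is a pyridine ring, attached to C4 through the ring carbon opposite its nitrogen. In the trimethylsilyl member it is a silicon atom with three methyl groups, attached directly to C4. Each product is an open chain running C8, C9, N3, C4, with a terminal methylene at C8, the methoxy group on C9, and the changed group on C4, now an imine carbon with one hydrogen.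

For either member a barrier is the height above the reactant at its lowest located minimum; each structure is optimised at B3LYP-D3(BJ)/def2-SVP, and the harmonic frequencies are computed on it at the same level; the level B3LYP-D3(BJ)/def2-SVP and the gas phase hold for every barrier here; at 1.0 kcal/mol or less a gap counts as too close to call; for the free energies every molecule counts as an ideal gas at 1 atm and 298.15 K. In electronic energy, the 4-pyridyl member has a barrier of 36.6 kcal/mol and the trimethylsilyl member one of 33.4 kcal/mol: the two lie 3.2 kcal/mol apart, and the trimethylsilyl member has the lower barrier. For the 4-pyridyl member the barrier in free energy is 35.0 kcal/mol, for the trimethylsilyl member it is 32.1 kcal/mol; the gap is 2.9 kcal/mol, and the lower barrier is the trimethylsilyl member's. The change from electronic energy to free energy moves the 4-pyridyl member's barrier by -1.6 kcal/mol and the trimethylsilyl member's by -1.3 kcal/mol; taken as the trimethylsilyl member's barrier less the 4-pyridyl member's, the gap is -3.2 kcal/mol in electronic energy and -2.9 kcal/mol in free energy, a move of 0.3 kcal/mol. Taking the counted pairs of the class together, 399 pairs of 336 reactions, by size, the median move is 1.6 kcal/mol for a barrier and 0.3 kcal/mol for a gap, and eight gaps of ten move by 0.7 kcal/mol or less; among the 266 pairs with a called gap in electronic energy the order is the same in free energy for 251, the other way round for none and too close to call for 15; this pair is one of those counted. When a further pair of the class is taken up, the gap in electronic energy stands for the gap in free energy, give or take 0.7 kcal/mol in eight cases of ten; the barriers themselves move at least twice as far: 1.6 kcal/mol in the median against 0.3 kcal/mol; how true the harmonic treatment is lies outside these numbers. For this pair the gap's move is 0.3 kcal/mol: within the 0.7 kcal/mol of eight in ten; and the order stands: the lower barrier is the trimethylsilyl member's in electronic energy and in free energy.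

How often such an estimate holds was counted on some computed cases of the class; for further cases it may hold less often.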